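`COC[C:1]#[N+:9][CH-:2]/[CH:10]=[CH:6]\[CH3:7]`

I start with what has to change: H7-C1 has to form and H7-C7 has to break. I write the step out: `COC[C:1]#[N+:9][CH-:2]/[CH:10]=[CH:6]\[CH3:7]>>COC/[CH:1]=[N:9]/[CH:2]=[CH:10]\[CH:6]=[CH2:7]`.

Now I read it from the left. C1 is the nitrile carbon. It carries the methoxymethyl group and is bonded to N9. N9 bears the plus charge and C2 the minus charge. C2 is joined to C10, C10 is double-bonded to C6, and C6 holds the methyl carbon C7, which carries H7. On the right, the former H7 is bonded to C1 and the formal charges are gone. C7-C6 rises to a double bond. C10-C2 rises to a double bond. C6-C10 drops to a single bond. C1-N9 drops from a triple to a double bond.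

The step drawn here, read from left to right, is a [1,6] shift of hydrogen from a methyl group, cis to the dipole on the far carbon of the vinyl group, to the nitrile carbon of a C-vinyl nitrile ylide, giving a 2-azatriene.

I commit to one set of structures. The saddle point and the minima on both sides were optimised at B3LYP-D3(BJ)/def2-SVP, and every other level here is a single point on them. How high is the barrier at that level? What do the other levels give for this saddle point? How far does each stand from the first? Here the level is B3LYP-D3(BJ)/def2-SVP in the gas phase, energies are told in electronic energy and a barrier is measured from the reactant at its lowest located minimum, save where something else is named.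

The passage of H7 from C7 to C1 faces a barrier of 12.4 kcal/mol in electronic energy above the reactant at its lowest located minimum at B3LYP-D3(BJ)/def2-SVP in the gas phase. I keep the name of the method and take the other basis set, and the step has a barrier of 12.7 kcal/mol in electronic energy above the reactant at its lowest located minimum at B3LYP-D3(BJ)/6-31G(d)//B3LYP-D3(BJ)/def2-SVP in the gas phase. Then I take the other functional on the first basis set, and the step has a barrier of 10.9 kcal/mol in electronic energy above the reactant at its lowest located minimum at PBE0-D3(BJ)/def2-SVP//B3LYP-D3(BJ)/def2-SVP in the gas phase.

What about the far end of the path? The calculation closes the step with a reaction energy that comes to -22.3 kcal/mol in electronic energy between the reactant and the product, each at its lowest located minimum at B3LYP-D3(BJ)/def2-SVP in the gas phase. The other basis set brings a reaction energy that comes to -23.9 kcal/mol in electronic energy between the reactant and the product, each at its lowest located minimum at B3LYP-D3(BJ)/6-31G(d)//B3LYP-D3(BJ)/def2-SVP in the gas phase. The other functional brings a reaction energy that comes to -21.7 kcal/mol in electronic energy between the reactant and the product, each at its lowest located minimum at PBE0-D3(BJ)/def2-SVP//B3LYP-D3(BJ)/def2-SVP in the gas phase.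

Now I return to the barrier and set each single point against the level of the structures. I take the basis set again: from B3LYP-D3(BJ)/def2-SVP to B3LYP-D3(BJ)/6-31G(d)//B3LYP-D3(BJ)/def2-SVP the barrier, counted from the reactant at its lowest located minimum, moves by 0.3 kcal/mol: the two values count as about the same; both barriers are in electronic energy in the gas phase. I finish with the functional: from B3LYP-D3(BJ)/def2-SVP to PBE0-D3(BJ)/def2-SVP//B3LYP-D3(BJ)/def2-SVP the barrier, counted from the reactant at its lowest located minimum, falls by 1.5 kcal/mol; both barriers are in electronic energy in the gas phase.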